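`C=C/[CH:2]=[CH:8]\[CH:6]=[CH:4]/[CH2:9]C(F)(F)F>>C=C[CH2:2]/[CH:8]=[CH:6]\[CH:4]=[CH:9]\C(F)(F)F`

`C=C/[CH:2]=[CH:8]\[CH:6]=[CH:4]/[CH2:9]c1ccc(F)cc1>>C=C[CH2:2]/[CH:8]=[CH:6]\[CH:4]=[CH:9]\c1ccc(F)cc1`

The two reactions drawn here belong to one class: read from left to right, each is a [1,5]-sigmatropic hydrogen shift.

Shared by both members: an open chain of seven carbons with three double bonds alternating with single bonds, running from a vinyl end through C8-C2 and C4-C6 to the saturated carbon C9. C9 carries two hydrogens, one of them H9, plus the varied group. In both reactions one bond forms, H9-C2, and one breaks, H9-C9. C9-C4 rises to a double bond. C6-C8 rises to a double bond as well. C4-C6 drops to a single bond, and so does C8-C2. No ring forms anywhere in the drawing, and the vinyl end keeps its bonds as drawn.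

The one change: the trifluoromethyl member has a trifluoromethyl group on C9, and the 4-fluorophenyl member has a 4-fluorophenyl ring there, its fluorine para to the chain. So the varied group sits directly on a reacting atom, the carbon that gives up H9, and its own bonds stay as drawn.

Products: each is again an open chain. C2 is now a saturated carbon holding two hydrogens, one of them the former H9, between the vinyl end and the new pair of double bonds. C9 is an alkene carbon with one hydrogen and the varied group.

The numbers compared are electronic energies in the gas phase; a gap is called only where it is larger than 1.0 kcal/mol; a barrier means, for both members, the height above the reactant at its lowest located minimum; both levels use one set of geometries, optimised at B3LYP-D3(BJ)/def2-SVP.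

At B3LYP-D3(BJ)/def2-SVP the barrier is 40.3 kcal/mol for the trifluoromethyl member and 35.9 kcal/mol for the 4-fluorophenyl member: the 4-fluorophenyl member has the lower barrier, by 4.4 kcal/mol.

For the trifluoromethyl member the barrier at ωB97M-V/def2-TZVP is 42.6 kcal/mol, for the 4-fluorophenyl member it is 39.0 kcal/mol; the gap is 3.6 kcal/mol, and the lower barrier is the 4-fluorophenyl member's.

The barriers move by +2.3 kcal/mol for the trifluoromethyl member and by +3.1 kcal/mol for the 4-fluorophenyl member between B3LYP-D3(BJ)/def2-SVP and ωB97M-V/def2-TZVP: the gap (the 4-fluorophenyl member's barrier less the trifluoromethyl member's) goes from -4.4 kcal/mol to -3.6 kcal/mol and so moves by 0.8 kcal/mol.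

With 146 pairs of 105 reactions of this class counted, a single barrier moves by a median of 2.5 kcal/mol, the gap of a pair by a median of 0.6 kcal/mol, signs left aside; eight of ten gaps stay within 0.9 kcal/mol; of the 58 pairs whose gap is called at B3LYP-D3(BJ)/def2-SVP, the order at ωB97M-V/def2-TZVP is the same in 43, the reverse in none and too close to call in 15; this pair is among those counted.

Where a further pair of the class comes in, carry the gap over from B3LYP-D3(BJ)/def2-SVP to ωB97M-V/def2-TZVP unchanged and allow 0.9 kcal/mol, which covers eight cases of ten; the barriers themselves move at least twice as far: 2.5 kcal/mol in the median against 0.6 kcal/mol; how true either level is lies outside these numbers.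

This pair's gap moves by 0.8 kcal/mol, within the allowance of 0.9 kcal/mol; and the order stands: the lower barrier is the 4-fluorophenyl member's at B3LYP-D3(BJ)/def2-SVP and at ωB97M-V/def2-TZVP.

How often such an estimate holds was counted on some computed cases of the class; for further cases it may hold less often.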